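Bonds to make and break in `N[C:5](N)=[CH2:2].C[CH2:9][CH2:7]O>>C/[CH:9]=[CH:7]/O.N[CH:5](N)[CH3:2]`: C5-H7 and C2-H9 form, H7-C7 and H9-C9 break. A class means here the same pattern of bonds that form, break or change their order, between the same elements; its members are steps of two public data sets, computed anew.

Two molecules go in. The one on the left, `[CH2:2]=[C:5](N)N`, is an ethene with both amino groups on one carbon: C5 carries the two nitrogens and is double-bonded to C2, and C2 is a methylene end with two hydrogens and no other substituent. The other, `C[CH2:9][CH2:7]O`, is propanol, a saturated three-carbon chain with the hydroxyl group at its end. C7 is the alcohol carbon: it bears the oxygen, two hydrogens, one of them H7, and C9. C9 is the middle carbon of the chain: it bears the methyl group, two hydrogens, one of them H9, and C7. The two hydrogens that change partners sit on neighbouring carbons of the alcohol, and they end up on the two carbons of the alkene double bond: H7 goes to the carbon with the amino groups, H9 to the methylene end. The oxygen-hydrogen bond and the nitrogen-hydrogen bonds take no part, and no carbon-carbon bond forms between the two molecules. At the saddle point the reacting atoms form a ring of six atoms, running C5, H7, C7, C9, H9, C2 and back to C5. C7-C9 rises to a double bond and C5-C2 drops to a single bond. New on the right: `C/[CH:9]=[CH:7]/O`, an enol with its double bond between C7 and C9, and `[CH3:2][CH:5](N)N`, where C5 now bears the former H7 beside its two amino groups and C2 has become a methyl group holding the former H9.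

Electronic energies in the gas phase, barriers from the separated molecules; both levels on geometries from B3LYP-D3(BJ)/def2-SVP. The barrier of this step: 60.6 kcal/mol at M06-2X/def2-TZVP; 60.7 kcal/mol at ωB97M-V/def2-TZVP; the move, +0.1 kcal/mol. The class's own record, 71 steps computed alike: a median move of +0.4 kcal/mol, eight of ten from -0.2 kcal/mol to +1.1 kcal/mol: this step lies inside that span. A small median move, +0.4 kcal/mol: what counts on a next step of this class computed alike is the allowance, 0.7 kcal/mol around the barrier at M06-2X/def2-TZVP with the median added: it held in eight of ten or more of these steps. On this step itself 60.6 kcal/mol with the median added gives 61.0 kcal/mol, 0.3 kcal/mol from the 60.7 kcal/mol at ωB97M-V/def2-TZVP: within that allowance; with nothing added the two barriers lie 0.1 kcal/mol apart; this step is itself among the 71 steps counted.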